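Take a look at the step as drawn: `O=[S:1]1(=O)[CH2:7][CH:9]=[CH:2][C@@H:6]1C1CC1>>O=[S:1]=O.C1CC1/[CH:6]=[CH:2]\[CH:9]=[CH2:7]`. What sits on the reacting atoms? Sulfur S1 carries two oxygens, each doubly bonded, and is held in the ring by two carbons: C7, a methylene, and C6, which bears one hydrogen and a cyclopropyl group. The step drawn here, read from left to right, is a cheletropic loss of sulfur dioxide from a 3-sulfolene to a diene.

Now read the two sides with me. On the left you have one molecule, a five-membered ring of sulfur and four carbons. Where is its double bond? It joins C9 to C2, with C9 bonded to C7 and C2 bonded to C6. C6 is a stereocentre, its configuration given in the drawing. On the right you have two molecules: sulfur dioxide, made of S1 and its two oxygens, and an open-chain diene whose four carbons run C7, C9, C2, C6, with C7 as a terminal methylene and the cyclopropyl group on C6. Which bonds are gone? C7-S1 breaks and C6-S1 breaks. And what is new on the product side? C7-C9 rises to a double bond, C2-C6 rises to a double bond, and C9-C2 drops to a single bond. C6 is then an alkene carbon, and the C2-C6 double bond is drawn cis, with the cyclopropyl group and C9 on the same side.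

The energies are electronic, in the gas phase; a reaction energy is the difference between the separate, relaxed molecules of the two sides; one set of geometries, optimised at B3LYP-D3(BJ)/def2-SVP, serves both levels. At M06-2X/def2-TZVP this step's reaction energy is 16.0 kcal/mol; at ωB97M-V/def2-TZVP it is 16.9 kcal/mol, a shift of +0.9 kcal/mol. In this class, with 493 steps counted, shifts run from +0.4 kcal/mol to +1.5 kcal/mol in eight cases of ten, with a median of +0.8 kcal/mol; among those counted, this step lies inside that span. Given a further step of the class, add 0.8 kcal/mol to the value at M06-2X/def2-TZVP, and the result estimates that step's reaction energy at ωB97M-V/def2-TZVP, usually to within 0.7 kcal/mol, as far as that span reaches from the median; it is the shift's spread that the margin measures: how near either level comes to the true value is another matter. Worked on this step, 16.0 kcal/mol plus 0.8 kcal/mol makes 16.8 kcal/mol, against 16.9 kcal/mol at ωB97M-V/def2-TZVP; the two values lie 0.1 kcal/mol apart, inside the margin.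

How often such an estimate holds was counted on some computed cases of the class; for further cases it may hold less often.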